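The bonds to be made and broken in `CC[C:9](CC)([CH2:3]C(F)F)[S@@:8](C)=[O:1]>>CC[C:9](CC)=[CH:3]C(F)F.C[S:8][OH:1]` are H3-O1, which forms, and H3-C3 and C9-S8, which both break. As drawn, from left to right, this step is a sulfoxide syn elimination. In the reactant, S8 is a drawn stereocentre that carries a methyl group, the oxygen O1 and the carbon C9. Besides S8, C9 carries two ethyl groups and C3, and it has no hydrogen. C3 is a methylene carbon between C9 and a difluoromethyl group, and H3 is one of its two hydrogens. The hydrogen H3 passes from C3 to O1. The step gives two molecules. One is the alkene `CC[C:9](=[CH:3]C(F)F)CC`, in which C3-C9 rises to a double bond; C9 there bears the two ethyl groups, and C3 bears its remaining hydrogen and the difluoromethyl group. The other is methanesulfenic acid `C[S:8][OH:1]`, in which S8 holds the methyl group and O1, and O1 holds the former H3. The sulfur-oxygen bond, drawn double in the reactant, is drawn single in this product. The barriers told here are electronic energies, all at B3LYP-D3(BJ)/def2-SVP; no structure was relaxed in a solvent model: each such model acts on the gas-phase geometries as they are; barriers are heights above the reactant at its lowest located minimum. In a conductor-like polarizable continuum model of acetonitrile this step's barrier is 21.7 kcal/mol; in the SMD (solvation model based on density) continuum model of acetonitrile it is 21.0 kcal/mol, and the shift is -0.7 kcal/mol. Across the 117 steps counted in this class, the same change of model shifts the barrier by -0.7 kcal/mol in the median, and by -1.0 kcal/mol to -0.4 kcal/mol in eight of ten; this step, itself not counted, lies within that span. As for a further step of this class, take 0.7 kcal/mol off its barrier in the conductor-like model of acetonitrile to estimate the one in the SMD model of acetonitrile, the margin being 0.3 kcal/mol, the span's greatest distance from the median; the margin tells how well the one model's barrier can stand in for the other's, nothing on either model's accuracy. Put to this step, the rule gives 21.7 kcal/mol less 0.7 kcal/mol, or 21.0 kcal/mol: to the tenth the barrier computed in the SMD model of acetonitrile; the barrier in the conductor-like model of acetonitrile, left as it is, lies 0.7 kcal/mol from the value computed in the SMD model of acetonitrile. On the same geometries the more reliable ωB97M-V/def2-TZVP puts this step's gas-phase barrier 10.3 kcal/mol higher than B3LYP-D3(BJ)/def2-SVP does.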